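Let us begin with the ring of atoms in which the bonds change, and for that we put the whole reaction on the board: `C/[N+:9]([O-:6])=[CH:3]/c1ccc(F)cc1.C[C:4]#[C:1]CC#N>>C[N:9]1[O:6][C:1](CC#N)=[C:4](C)[C@@H:3]1c1ccc(F)cc1`. At the saddle point the reacting atoms form a ring of five atoms: C3, N9, O6, C1 and C4.

Look at the left side. C3 carries a hydrogen and the fluorophenyl ring and is double-bonded to N9. N9 bears the positive formal charge and a methyl group, and O6 bears the negative one. In the other molecule, C4 holds a methyl group, C1 holds the cyanomethyl group, and a triple bond joins the two.

Now the right side. C3-C4 forms, and O6-C1 forms. C3-N9 drops to a single bond, and C4-C1 is drawn as a double bond in the product. The product has a five-membered ring as drawn.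

As drawn, from left to right, this step is a 1,3-dipolar cycloaddition of a nitrone to an alkyne.

The saddle point and the minima on both sides are optimised at B3LYP-D3(BJ)/def2-SVP, and every other level on our board is a single point on those geometries. How high is the saddle point above the separated molecules? How far does that number differ from level to level, and how far does the reaction energy differ?

We fix the setting, unless another is named: electronic energy, B3LYP-D3(BJ)/def2-SVP, the gas phase, with a barrier measured from the separated molecules. The calculation gives a barrier of 10.2 kcal/mol in electronic energy above the separated molecules at B3LYP-D3(BJ)/def2-SVP in the gas phase. Beside the barrier we write a reaction energy of -44.1 kcal/mol in electronic energy between the separate, relaxed molecules of the two sides at B3LYP-D3(BJ)/def2-SVP in the gas phase.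

We move on to the next column. Its entry on the board is a barrier of 9.4 kcal/mol in electronic energy above the separated molecules at B3LYP-D3(BJ)/6-31G(d)//B3LYP-D3(BJ)/def2-SVP in the gas phase. For the whole reaction we note a reaction energy of -45.4 kcal/mol in electronic energy between the separate, relaxed molecules of the two sides at B3LYP-D3(BJ)/6-31G(d)//B3LYP-D3(BJ)/def2-SVP in the gas phase. In electronic energy in the gas phase, the change from B3LYP-D3(BJ)/def2-SVP to B3LYP-D3(BJ)/6-31G(d)//B3LYP-D3(BJ)/def2-SVP moves the barrier, counted from the separated molecules, by 0.8 kcal/mol: the two values count as about the same.

What stands in the column after that? We enter a barrier of 12.5 kcal/mol in electronic energy above the separated molecules at ωB97X-D/def2-SVP//B3LYP-D3(BJ)/def2-SVP in the gas phase. Under it goes a reaction energy of -50.8 kcal/mol in electronic energy between the separate, relaxed molecules of the two sides at ωB97X-D/def2-SVP//B3LYP-D3(BJ)/def2-SVP in the gas phase. In electronic energy in the gas phase, the change from B3LYP-D3(BJ)/def2-SVP to ωB97X-D/def2-SVP//B3LYP-D3(BJ)/def2-SVP raises the barrier, counted from the separated molecules, by 2.3 kcal/mol.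

Two columns remain. The computed entry in the first of them is a barrier of 14.5 kcal/mol in electronic energy above the separated molecules at M06-2X/6-311+G(d,p)//B3LYP-D3(BJ)/def2-SVP in the gas phase. Its partner in the column is a reaction energy of -44.8 kcal/mol in electronic energy between the separate, relaxed molecules of the two sides at M06-2X/6-311+G(d,p)//B3LYP-D3(BJ)/def2-SVP in the gas phase. In electronic energy in the gas phase, the change from B3LYP-D3(BJ)/def2-SVP to M06-2X/6-311+G(d,p)//B3LYP-D3(BJ)/def2-SVP raises the barrier, counted from the separated molecules, by 4.3 kcal/mol.

That leaves the last column. On the board we put a barrier of 14.6 kcal/mol in electronic energy above the separated molecules at ωB97M-V/def2-TZVP//B3LYP-D3(BJ)/def2-SVP in the gas phase. Beneath it we add a reaction energy of -47.0 kcal/mol in electronic energy between the separate, relaxed molecules of the two sides at ωB97M-V/def2-TZVP//B3LYP-D3(BJ)/def2-SVP in the gas phase. In electronic energy in the gas phase, the change from B3LYP-D3(BJ)/def2-SVP to ωB97M-V/def2-TZVP//B3LYP-D3(BJ)/def2-SVP raises the barrier, counted from the separated molecules, by 4.4 kcal/mol.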